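When `[N-:2]=[N+:8]=[N:5][C:9](=O)[c:3]1cccc(Cl)c1` loses dinitrogen and gives `O=C=Nc1cccc(Cl)c1`, how high is the barrier, and what does the transition state look like?

The forecaster thought of a single concerted event on seeing these structures: the aryl carbon C3 would migrate from C9 to N5 and dinitrogen would leave in the same step. You can check the atoms on the drawing yourself. In the reactant, C9 carries the carbonyl oxygen, the ring through C3 and the nitrogen chain N5, N8, N2. The ring also carries a chlorine meta to C3. In the products, N5 stands on C3, C9 sits between N5 and the oxygen, and N8 and N2 form dinitrogen. So C3-N5 forms, while C3-C9 and N5-N8 break.

The forecaster reasoned that the ring could bridge C9 and N5 and spread the electron deficiency developing at N5. It reasoned that the chlorine would act as a mild inductive withdrawer and would add slightly to the barrier. It assumed that the departure of dinitrogen would give a strong pull. It argued that the step would still demand considerable reorganisation. From these opposing influences the forecaster inferred one figure for the barrier. For the geometry it expected nitrogen loss to run ahead of the migration. N5-N8 should be stretched considerably, C3-C9 should lengthen only modestly from a normal single bond, and C3-N5 should remain a long contact. The forecaster concluded that the transition state would be early because bond breaking at nitrogen would be well along, the migration would be just beginning and the reaction should be strongly exothermic.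

Now the calculation. Its energies rest on one convention: barriers are counted from the reactant at its lowest located minimum; unless something else is named they are given in electronic energy, in the gas phase, at ωB97M-V/def2-TZVP//B3LYP-D3(BJ)/def2-SVP. Across the whole step the calculation arrives at a reaction energy of -53.1 kcal/mol in electronic energy between the separate, relaxed molecules of the two sides at ωB97M-V/def2-TZVP//B3LYP-D3(BJ)/def2-SVP in the gas phase. The next question is the height of the climb. With the saddle point and the minima on both sides kept as optimised at B3LYP-D3(BJ)/def2-SVP, the barrier in electronic energy above the reactant at its lowest located minimum in the gas phase comes to 41.1 kcal/mol at B3LYP-D3(BJ)/def2-SVP, 35.6 kcal/mol at B3LYP/6-31G(d), 39.3 kcal/mol at PBE0-D3(BJ)/def2-TZVP, 35.8 kcal/mol at ωB97X-D/6-311+G(d,p) and 32.0 kcal/mol at ωB97M-V/def2-TZVP. The blind forecast of 28.0 kcal/mol for the barrier in electronic energy above the reactant at its lowest located minimum at ωB97M-V/def2-TZVP//B3LYP-D3(BJ)/def2-SVP in the gas phase was 4.0 kcal/mol too low.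

Now the geometry, taking the bonds at the migrating carbon one at a time. The bond that C3 must give up appears as C3-C9 at 1.49 Å at the reactant end of the path, and the transition state has C3-C9 at 1.56 Å at the transition state. The forecast of 1.62 Å for C3-C9 was 0.06 Å too long, which counts as a hit. The new bond from C3 stands as C3-N5 at 1.39 Å at the product end of the path, and the transition state has C3-N5 at 2.12 Å at the transition state. The forecast of 2.05 Å for C3-N5 was 0.07 Å too short, which counts as a hit. The nitrogen-nitrogen bond that breaks shows N5-N8 at 1.24 Å at the reactant end of the path, and the transition state has N5-N8 at 1.77 Å at the transition state.

How far each bond has come needs a convention of its own: charges are IAO charges and bond orders are Wiberg bond orders in the IAO basis, at B3LYP-D3(BJ)/def2-SVP. The bond order of N5-N8 at the transition state, 0.52, is smaller than that of C3-C9, 0.79. As to its course, the path has a single stage, and along the path C3-N5 lags behind N5-N8. N5-N8 has covered 64% of the way to its product bond order at the transition state, and C3-C9 has covered 22% of the way to its product bond order. For the new bond, C3-N5 has covered 16% of the way to its product bond order. On average the three forming and breaking bonds stand at 34% of their change in bond order. The blind forecast that the transition state would be early holds: the saddle point is early.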